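I begin with the drawing. `c12c(ncnc1n([C@H]1[C@H](O)[C@H](O)[C@@H](CN(C(C)(C)[C:4]#[CH:8])CC[C@H](N)C(O)=O)O1)cn2)N.c1(C[N:2]=[N+:7]=[N-:6])ccc(cc1)F>>[n:7]1[n:2]([cH:8][c:4](C(C)(N(CC[C@@H](C(O)=O)N)C[C@H]2O[C@H]([C@@H]([C@@H]2O)O)n2c3ncnc(c3nc2)N)C)[n:6]1)Cc1ccc(F)cc1`. I read the alkyne. C4 carries a carbon with two methyl groups and an amine nitrogen on it. C8, at the other end of the triple bond, carries a hydrogen and nothing else. I read the azide. N2 carries the fluorobenzyl group, N7 stands in the middle, and N6 is the terminal nitrogen.

As drawn, the step is a cycloaddition of an azide to a terminal alkyne that gives the 1,4-triazole. I commit to the bonds. C8-N2 forms. C4-N6 forms. These two new bonds join the partners, so a ring closes. The new ring in the product has five members. I find no bond that breaks on the drawing.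

That leaves me with questions. How long are the two new bonds at the saddle point? C4 has the substituted neighbour and C8 has the hydrogen: do the two new bonds differ there? What has happened to C8-C4, N2-N7 and N7-N6? Which partner gives charge to the other? The origin of both energies and geometries is OrbMol v2, a neural network potential. The potential was trained to match ωB97M-V with def2-TZVPD. Energies and geometries both carry a correction from a small network trained on similar steps at the potential's target DFT level.

I take the distances. The transition state has lengths of 2.14 Å for C8-N2 and 2.17 Å for C4-N6. Beside them I set the product, with C8-N2 at 1.35 Å at the path's product end and C4-N6 measuring 1.36 Å at the product end of the path.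

Now the bond orders and charges. Before I use them, GFN2-xTB provided charges and Wiberg bond orders. For the new bonds I note C8-N2 with a bond order of 0.26 at the saddle point and C4-N6 with a bond order of 0.26. In the alkyne I note C8-C4 with a bond order of 2.58. In the azide I note N2-N7 with a bond order of 1.47 and N7-N6 with a bond order of 2.08.

Which way does the charge go? The substrate has given up electron density at the saddle point, and the fluorobenzyl azide has taken up electron density at the transition state.

Now I ask for the energies. For what comes next, barriers are counted from the complex of both partners, in gas-phase electronic energy. How high is the barrier? The calculation returns a 24.4 kcal/mol barrier. And where does the step finish? I write down a reaction energy of -71.6 kcal/mol from start to end of the path. Only one starting arrangement and conformer of the partners was followed.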